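The ring of atoms in which the bonds change has five members at the saddle point of the reaction `Fc1cccc([N:5]=[N+:4]=[N-:8])c1.C[C:3](C(=O)C(F)(F)F)=[CH2:7]>>C[C@:3]1(C(=O)C(F)(F)F)[N:5](c2cccc(F)c2)[N:4]=[N:8][CH2:7]1`. As drawn, from left to right, this step is a 1,3-dipolar cycloaddition of an azide to an alkene. At the saddle point that ring runs through N5, N4, N8, C7 and C3. N5 is the nitrogen that bears the fluorinated benzene ring, N4 is the central nitrogen of the chain, and N8 is its terminal nitrogen. On the other molecule, C3 carries the methyl group and a carbonyl group that bears the trifluoromethyl group, while C7 is the methylene end. Two bonds form, N5-C3 and N8-C7, and they join the two molecules. C3-C7 drops to a single bond, and so does N5-N4. The carbonyl group on C3 and the fluorine on the benzene ring take no part in the bonds that form. The saddle point is s-trans: the non-reacting carbonyl group on C3 has its oxygen on the side of its bond to C3 away from the double bond C3-C7.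

The saddle point and the minima on both sides were optimised at B3LYP-D3(BJ)/def2-SVP in the gas phase, and every other level here is a single point on those geometries. How high is the barrier at each level? What reaction energy does each level give, and how large is each shift against the level of the geometry? Energies are given in electronic energy at B3LYP-D3(BJ)/def2-SVP in the gas phase and a barrier is counted from the separated molecules, unless something else is named.

The calculation gives the step a barrier of 9.5 kcal/mol in electronic energy above the separated molecules at B3LYP-D3(BJ)/def2-SVP in the gas phase. Across the whole step comes a reaction energy that comes to -23.5 kcal/mol in electronic energy between the separate, relaxed molecules of the two sides at B3LYP-D3(BJ)/def2-SVP in the gas phase.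

The first single point uses M06-2X/6-31G(d). For the saddle point it yields a barrier of 13.3 kcal/mol in electronic energy above the separated molecules at M06-2X/6-31G(d)//B3LYP-D3(BJ)/def2-SVP in the gas phase. For the whole step there is a reaction energy that comes to -30.4 kcal/mol in electronic energy between the separate, relaxed molecules of the two sides at M06-2X/6-31G(d)//B3LYP-D3(BJ)/def2-SVP in the gas phase. Set against B3LYP-D3(BJ)/def2-SVP, M06-2X/6-31G(d)//B3LYP-D3(BJ)/def2-SVP raises the barrier, counted from the separated molecules, by 3.8 kcal/mol; both barriers are in electronic energy in the gas phase.

A second single point uses ωB97M-V/def2-TZVP. The saddle point now has a barrier of 16.8 kcal/mol in electronic energy above the separated molecules at ωB97M-V/def2-TZVP//B3LYP-D3(BJ)/def2-SVP in the gas phase. The whole step comes with a reaction energy that comes to -26.1 kcal/mol in electronic energy between the separate, relaxed molecules of the two sides at ωB97M-V/def2-TZVP//B3LYP-D3(BJ)/def2-SVP in the gas phase. Set against B3LYP-D3(BJ)/def2-SVP, ωB97M-V/def2-TZVP//B3LYP-D3(BJ)/def2-SVP raises the barrier, counted from the separated molecules, by 7.3 kcal/mol; both barriers are in electronic energy in the gas phase.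

The third single point uses ωB97X-D/6-311+G(d,p). Here the saddle point has a barrier of 15.5 kcal/mol in electronic energy above the separated molecules at ωB97X-D/6-311+G(d,p)//B3LYP-D3(BJ)/def2-SVP in the gas phase. The whole step carries a reaction energy that comes to -26.6 kcal/mol in electronic energy between the separate, relaxed molecules of the two sides at ωB97X-D/6-311+G(d,p)//B3LYP-D3(BJ)/def2-SVP in the gas phase. Set against B3LYP-D3(BJ)/def2-SVP, ωB97X-D/6-311+G(d,p)//B3LYP-D3(BJ)/def2-SVP raises the barrier, counted from the separated molecules, by 6.0 kcal/mol; both barriers are in electronic energy in the gas phase.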